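Question: how does the four-membered lactone `C[C@]1(c2cccc(Cl)c2)CC(=O)O1` come apart into a ketone and a ketene, how high is the barrier, and where on the path does the transition state lie?

Start from the labelled structure `C[C@:4]1(c2cccc(Cl)c2)[CH2:7][C:2](=O)[O:3]1`. The ring holds four atoms: C4, C7, C2 and O3. C4 carries a methyl group and a chlorophenyl group and is bonded to the ring oxygen O3. C7 is a methylene carbon placed between C4 and C2. C2 is the carbonyl carbon of the ester group and is bonded to O3. The products are the ketone `C[C:4](=[O:3])c1cccc(Cl)c1` and the ketene `[CH2:7]=[C:2]=O`. To reach them, C7-C4 breaks and O3-C2 breaks. C4-O3 rises to a double bond and becomes the carbonyl group of the ketone. C7-C2 rises to a double bond and becomes the carbon-carbon bond of the ketene. No second molecule takes part.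

From the structures alone a forecaster expected the two cleavages to be staggered. The forecaster reasoned that stretching C7-C4 would put positive character on C4, to be shared by the oxygen lone pairs and the aryl ring. It reasoned that the negative character on C7 would be spread into the neighbouring ester carbonyl group. The forecaster concluded that C7-C4 should change before O3-C2, since both ends of the stretched bond would be stabilised. The forecaster thought that the remote chlorine would leave this sequence untouched. It expected a demanding fragmentation, since the ketene would be a high-energy product and the new pi bonds would repay the cost only after much stretching. The forecaster pictured one bond advanced and the other not at the saddle point, and it judged that the transition state should therefore be central in overall progress. It also expected the path to run in two stages through its single transition state.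

Now follow the path from the lactone end. Two conventions are needed for this. As to energies, barriers are counted from the minimum at the reactant end of the path; unless something else is named they are given in electronic energy, in the gas phase, at B3LYP-D3(BJ)/def2-SVP. As to bonding, the bond orders are of Wiberg's kind, in the IAO basis.

Look at the two breaking ring bonds on the way up: at 25% of the stretch of the path in which the bonds change the electronic energy at B3LYP-D3(BJ)/def2-SVP in the gas phase is 33.9 kcal/mol above the minimum at the reactant end of the path, with C7-C4 at 1.98 Å (bond order 0.75), O3-C2 at 1.42 Å (0.91).

The next thing to ask is how high the top of the path is. The calculation finds a barrier of 47.6 kcal/mol in electronic energy above the minimum at the reactant end of the path at B3LYP-D3(BJ)/def2-SVP in the gas phase. Beside it stands a barrier of 54.5 kcal/mol in electronic energy above the minimum at the reactant end of the path at ωB97M-V/def2-TZVP//B3LYP-D3(BJ)/def2-SVP in the gas phase. On the height, the blind forecast of 46.0 kcal/mol for the barrier in electronic energy above the minimum at the reactant end of the path at B3LYP-D3(BJ)/def2-SVP in the gas phase came out 1.6 kcal/mol too low, which counts as a hit.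

Where does the top lie? The transition state lies at 58% of the stretch of the path in which the bonds change. The blind forecast that the transition state would be central holds: judged by how far the bond changes have come, the transition state is central.

Beyond the top, look again at the same two bonds: at 77% of the stretch of the path in which the bonds change the electronic energy at B3LYP-D3(BJ)/def2-SVP in the gas phase is 42.7 kcal/mol above the minimum at the reactant end of the path, with C7-C4 at 2.58 Å (bond order 0.09), O3-C2 at 1.86 Å (0.30).

Do the two bonds change one after the other? C7-C4 is half changed at 45% of the stretch of the path in which the bonds change, and O3-C2 is half changed at 63% of that stretch. Regarding the sequence, the blind forecast that C7-C4 would change before O3-C2 along the path has the numbers leaning in its favour: they put C7-C4 ahead, though not by enough on every measure for a firm call.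

What remains is the shape of the path as a whole: the forecast that the path would run in two stages does not hold: the path runs in one stage.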